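`COC(=O)C[N:5]=[N+:6]=[N-:9].CO/[CH:7]=[CH:2]/C`

The ring in which the bonds change has five atoms, N5, N6, N9, C2 and C7, and the drawing of the step shows where each one comes from: `COC(=O)C[N:5]=[N+:6]=[N-:9].CO/[CH:7]=[CH:2]/C>>COC(=O)C[N:5]1[N:6]=[N:9][C@H:2](C)[C@H:7]1OC`. The step drawn here, read from left to right, is a 1,3-dipolar cycloaddition of an azide to an alkene. N5 and N9 are the two ends of the azide, and N5 carries the methylene group with the ester group. C7 and C2 are the two alkene carbons: C7 bears the methoxy group, C2 the methyl group. N5-C7 and N9-C2 are the two new bonds, and C7-C2 drops to a single bond, as does N5-N6.

A sceptic now has two questions. How high is the saddle point between these molecules, and what exactly does that number count? Any answer needs its terms stated: the setting, unless another is named: electronic energy, ωB97M-V/def2-TZVP//B3LYP-D3(BJ)/def2-SVP, the gas phase, with a barrier measured from the separated molecules. What does the bare energy say? In the calculation, the step has a barrier of 18.5 kcal/mol in electronic energy above the separated molecules at ωB97M-V/def2-TZVP//B3LYP-D3(BJ)/def2-SVP in the gas phase.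

Is that the whole account of the climb? Zero-point energy is the vibrational energy that a molecule retains even in its lowest vibrational state. With that term included, the step has a barrier of 19.4 kcal/mol in electronic energy with zero-point energy above the separated molecules at ωB97M-V/def2-TZVP//B3LYP-D3(BJ)/def2-SVP in the gas phase. How large is the correction by itself? Going from electronic energy to electronic energy with zero-point energy at B3LYP-D3(BJ)/def2-SVP in the gas phase moves the barrier, counted from the separated molecules, by 0.9 kcal/mol: the two values count as about the same.

Enthalpy is the next kind to check. The same saddle point now stands at a barrier of 19.0 kcal/mol in enthalpy above the separated molecules at ωB97M-V/def2-TZVP//B3LYP-D3(BJ)/def2-SVP in the gas phase. What is the shift on its own? Going from electronic energy to enthalpy at B3LYP-D3(BJ)/def2-SVP in the gas phase moves the barrier, counted from the separated molecules, by 0.5 kcal/mol: the two values count as about the same.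

And free energy? The harmonic treatment brings a barrier of 31.9 kcal/mol in free energy (harmonic, 1 atm) above the separated molecules at ωB97M-V/def2-TZVP//B3LYP-D3(BJ)/def2-SVP in the gas phase. Set against the bare energy, the step looks like this: going from electronic energy to free energy (harmonic, 1 atm) at B3LYP-D3(BJ)/def2-SVP in the gas phase raises the barrier, counted from the separated molecules, by 13.4 kcal/mol.

Does the treatment of the low modes matter? Computed after Grimme, the step has a barrier of 32.8 kcal/mol in free energy (low modes after Grimme, 1 atm) above the separated molecules at ωB97M-V/def2-TZVP//B3LYP-D3(BJ)/def2-SVP in the gas phase. The matching shift needs stating too: going from electronic energy to free energy (low modes after Grimme, 1 atm) at B3LYP-D3(BJ)/def2-SVP in the gas phase raises the barrier, counted from the separated molecules, by 14.3 kcal/mol.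

The standard state is the remaining choice to check. On that other footing, the harmonic treatment brings a barrier of 30.0 kcal/mol in free energy (harmonic, 1 M) above the separated molecules at ωB97M-V/def2-TZVP//B3LYP-D3(BJ)/def2-SVP in the gas phase. Its shift can be read the same way: going from electronic energy to free energy (harmonic, 1 M) at B3LYP-D3(BJ)/def2-SVP in the gas phase raises the barrier, counted from the separated molecules, by 11.5 kcal/mol. With the low modes after Grimme, the same footing gives a barrier of 30.9 kcal/mol in free energy (low modes after Grimme, 1 M) above the separated molecules at ωB97M-V/def2-TZVP//B3LYP-D3(BJ)/def2-SVP in the gas phase. One shift remains to be stated: going from electronic energy to free energy (low modes after Grimme, 1 M) at B3LYP-D3(BJ)/def2-SVP in the gas phase raises the barrier, counted from the separated molecules, by 12.4 kcal/mol.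

Where does the step lead? The closed ring now holds all five atoms. The step yields a reaction energy that comes to -26.1 kcal/mol in electronic energy between the minima at the two ends of the path at ωB97M-V/def2-TZVP//B3LYP-D3(BJ)/def2-SVP in the gas phase. The path shows a reaction energy that comes to -20.0 kcal/mol in electronic energy between the minima at the two ends of the path at B3LYP-D3(BJ)/def2-SVP in the gas phase.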